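We have two bonds to deal with in `c1cc2c(cc1)N(CC2)C(=O)C[N:5]1C[C@H](NCC1)C.C[CH2:8][Br:9]>>C[C@@H]1C[N@+:5](CC(=O)N2CCc3ccccc32)([CH2:8]C)CCN1.[Br-:9]`: N5-C8 forms and C8-Br9 breaks. The step is a halide displacement at carbon by a tertiary amine. On the left, N5 is a ring nitrogen carrying three carbons, one of them in the side chain that runs to the amide carbonyl. On the right, it carries a fourth carbon, C8, and a formal positive charge, and bromide stands alone with its negative charge. The second ring nitrogen carries its hydrogen on both sides.

Between these two sides we have one saddle point. How high is it? And when we say "the barrier", which kind of energy do we mean, and from where do we count?

Let us agree on terms: gas-phase electronic energy is meant, counted from the isolated molecules, if nothing else is said. OrbMol v2 (a neural network potential) produced energies and structures. In those terms our step faces a 23.1 kcal/mol barrier, in electronic energy, above the isolated molecules. The path started from one initial conformer.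

Now we change the kind of energy, and the next one on the board is free energy, with the low modes treated after Grimme. In that treatment, each vibration's entropy lies between that of a harmonic oscillator and that of a free rotor, the softer the vibration the closer to the rotor, while zero-point energy and enthalpy stay harmonic. The barrier from the isolated molecules climbs by 14.0 kcal/mol when free energy (1 atm, 298 K, low modes treated after Grimme) replaces electronic energy. Our step now faces a 37.1 kcal/mol barrier, in free energy, above the separate molecules.

Then the zero. Two molecules offer us two candidates: the molecules apart, and the two of them held as a pair. The electronic barrier is 6.3 kcal/mol higher from the two partners' complex than from the separate molecules. Written that way, our step shows a 29.4 kcal/mol barrier, in electronic energy, above the complex of the two partners. Its companion on the board is a 31.3 kcal/mol barrier, in free energy, above the complex of both partners. The potential was fitted to ωB97M-V with def2-TZVPD.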